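Four bonds are at stake in `CCO[c:6]1nc[cH:1][n:8][n:2]1.c1coc([C:5]#[CH:3])c1>>CCO[c:6]1nc[cH:1][c:5](-c2ccco2)[cH:3]1.[N:8]#[N:2]`: C6-C3 and C1-C5 form, C6-N2 and N8-C1 break. The six-membered ring of `CCO[c:6]1nc[cH:1][n:8][n:2]1` carries an ethoxy group on C6, and C1 is a ring carbon with one hydrogen, bonded to N8. N2 and N8 sit next to each other in that ring, with N2 bonded to C6. The partner `[CH:3]#[C:5]c1ccco1` is a terminal alkyne: C3 carries the hydrogen and C5 carries the furan ring. Once C3 is bonded to C6 and C5 to C1, the new six-membered ring of `CCO[c:6]1[cH:3][c:5](-c2ccco2)[cH:1]cn1` stands, with C3 between the carbon bearing the ethoxy group and the carbon bearing the furan ring. N2 and N8 leave the ring as `N#N`.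

The step drawn here, read from left to right, is a Diels-Alder reaction of a triazine or pyridazine with an alkyne in which dinitrogen leaves in the same kinetic step. From the saddle point the path followed at this level leads down to the aromatic ring and dinitrogen and passes the bicyclic adduct's geometry without stopping at a minimum.

For anyone planning this coupling, the number wanted is the height of the pass. The saddle point and the minima on both sides were located at B3LYP-D3(BJ)/def2-SVP. Those geometries stay as they are for the other two levels, M06-2X/6-311+G(d,p) and ωB97X-D/6-311+G(d,p), which are single points on them. What does a change of level do to the barrier, with the structures left alone? And what height does each level give?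

The setting, unless another is named: electronic energy, B3LYP-D3(BJ)/def2-SVP, the gas phase, with a barrier measured from the separated molecules. Start with the switch to M06-2X/6-311+G(d,p): in electronic energy in the gas phase, the change from B3LYP-D3(BJ)/def2-SVP to M06-2X/6-311+G(d,p)//B3LYP-D3(BJ)/def2-SVP raises the barrier, counted from the separated molecules, by 2.1 kcal/mol. Next comes the switch to ωB97X-D/6-311+G(d,p): in electronic energy in the gas phase, the change from B3LYP-D3(BJ)/def2-SVP to ωB97X-D/6-311+G(d,p)//B3LYP-D3(BJ)/def2-SVP raises the barrier, counted from the separated molecules, by 5.2 kcal/mol.

Now the heights themselves, in the same order, with the geometry's own level at the head. On the geometries optimised at B3LYP-D3(BJ)/def2-SVP, the saddle point's and those of the minima on both sides, the barrier in electronic energy above the separated molecules in the gas phase comes to 22.2 kcal/mol at B3LYP-D3(BJ)/def2-SVP, 24.3 kcal/mol at M06-2X/6-311+G(d,p) and 27.4 kcal/mol at ωB97X-D/6-311+G(d,p).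

A chemist also wants to know about the far end of the path: how much energy separates the starting pair from the new ring and dinitrogen? Here the step shows a -100.3 kcal/mol reaction energy at B3LYP-D3(BJ)/def2-SVP in the gas phase, in electronic energy, between the separate, relaxed molecules of the two sides. Next in the same order stands a -102.3 kcal/mol reaction energy at M06-2X/6-311+G(d,p)//B3LYP-D3(BJ)/def2-SVP in the gas phase, in electronic energy, between the separate, relaxed molecules of the two sides. The last entry is a -101.8 kcal/mol reaction energy at ωB97X-D/6-311+G(d,p)//B3LYP-D3(BJ)/def2-SVP in the gas phase, in electronic energy, between the separate, relaxed molecules of the two sides.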